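The bonds to be made and broken can all be read, atom label by atom label, from this scheme: `C=CC[N+:3](=[CH2:1])[O-:6].Cl[C:7]#[CH:8]>>C=CC[N:3]1[CH2:1][CH:8]=[C:7](Cl)[O:6]1`. The step drawn here, read from left to right, is a 1,3-dipolar cycloaddition of a nitrone to an alkyne.

Two bonds have to be made, C1-C8 and O6-C7, and each joins an atom of the nitrone to an atom of the alkyne. Neither pair of atoms is bonded in the starting molecules. No bond is drawn as breaking outright. C1-N3 drops to a single bond, and C8-C7, a triple bond in the alkyne, ends up as a double bond. N3 and O6 are joined by a single line on both sides of the scheme.

Now the two partners. In the nitrone, N3 has three neighbours: C1 through a double bond, O6 through a single bond, and the allyl group through its saturated carbon. N3 carries a formal plus charge and O6 a formal minus charge. C1 is a methylene end, with two hydrogens and no other substituent. The allyl group has a carbon-carbon double bond at its far end; none of its atoms is labelled, and it is drawn unchanged in the product. The alkyne is a two-carbon molecule with different ends: C7 bears the chlorine and C8 bears a hydrogen.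

The scheme fixes which end goes where. The hydrogen-bearing C8 bonds to the methylene end C1, and the chlorine-bearing C7 bonds to O6.

What is new in the product is a neutral ring through N3, C1, C8, C7 and O6. Its nitrogen keeps the allyl group, and its one carbon-carbon double bond has hydrogen on C8, with chlorine and the ring oxygen on C7.

Both barriers count from the separated molecules, at B3LYP-D3(BJ)/def2-SVP, with geometries and harmonic frequencies of that level, as ideal gases at 298.15 K and 1 atm each; in this class two molecules meet at the saddle point. The Gibbs free energy of activation is the electronic barrier plus the changes in zero-point energy and thermal enthalpy, plus the entropy term, which is minus the temperature times the change in entropy. 7.5 kcal/mol in electronic energy, 19.2 kcal/mol in free energy: a correction of +11.7 kcal/mol. By itself the entropy term is +11.4 kcal/mol: two molecules that moved freely are one unit at the saddle point, and that motion is now vibration. In the 201 reactions counted for this class the median correction is +13.1 kcal/mol, four in five from +12.0 kcal/mol to +14.2 kcal/mol; here it lies under that range. For a further reaction of the class: its electronic barrier plus 13.1 kcal/mol, margin 1.1 kcal/mol: enough in at least four of five counted reactions. For this reaction the sum is 20.6 kcal/mol, the computed barrier 19.2 kcal/mol: a gap of 1.4 kcal/mol, outside the margin.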